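`COC(=O)[N-:5]/[N+:3](C)=[N:9]/C.N#C[C:1](C#N)=[CH2:2]>>COC(=O)[N:5]1[N:3](C)[N:9](C)[C:1](C#N)(C#N)[CH2:2]1`

`C/[N:9]=[N+:3](\C)[N-:5]C(=O)C(F)(F)F.N#C[C:1](C#N)=[CH2:2]>>C[N:9]1[N:3](C)[N:5](C(=O)C(F)(F)F)[CH2:2][C:1]1(C#N)C#N`

One class holds both reactions shown: taken from left to right as drawn, either one is a 1,3-dipolar cycloaddition of an azimine to an alkene.

The methoxycarbonyl member and the trifluoroacetyl member take the same alkene and the same three-nitrogen chain. On the left-hand side of each reaction stand two separate molecules. The alkene carries two cyano groups on C1 and ends in a methylene at C2. The azimine is an open chain running N9, N3, N5, with a double bond between N9 and N3, a methyl group on each of these two nitrogens, a formal positive charge on N3 and a formal negative charge on N5. On the right-hand side of each reaction stands one neutral molecule, a ring of five atoms: N5, N3, N9, C1 and C2. Two bonds are new there: N9-C1 forms and N5-C2 forms, and these two close the ring. N9-N3 drops to a single bond, and C1-C2 drops to a single bond. The one group that is changed stands on N5: a methoxycarbonyl group in the methoxycarbonyl member, a trifluoroacetyl group in the trifluoroacetyl member. On the left-hand side it is bonded to the charged end of the chain. On the right-hand side it is bonded to the same nitrogen, now a ring atom, so on each side the group sits directly on an atom that takes a new bond.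

Structures are not part of the comparison: reactants and products are those optimised at B3LYP-D3(BJ)/def2-SVP for both levels; only the level changes; the reaction energies stay electronic and in the gas phase; reaction energies are ranked with their signs, the more negative being the lower, and not ranked at 1.0 kcal/mol or less apart; a reaction energy is, for both members, the difference between the separate, relaxed molecules of the two sides, left-hand side subtracted from right-hand side.

The reaction energies at M06-2X/def2-TZVP are -39.2 kcal/mol (the methoxycarbonyl member) and -34.3 kcal/mol (the trifluoroacetyl member); the difference comes to 4.9 kcal/mol, and the lower value belongs to the methoxycarbonyl member.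

For the reaction energy at ωB97M-V/def2-TZVP the calculation returns -41.8 kcal/mol for the methoxycarbonyl member and -36.8 kcal/mol for the trifluoroacetyl member; the difference comes to 5.0 kcal/mol, and the lower value belongs to the methoxycarbonyl member.

The difference, the trifluoroacetyl member's reaction energy less the methoxycarbonyl member's, is what a formal exchange would cost or give: the trifluoroacetyl member's reaction forwards together with the methoxycarbonyl member's backwards.

From M06-2X/def2-TZVP to ωB97M-V/def2-TZVP, -2.6 kcal/mol is the shift of the methoxycarbonyl member's reaction energy and -2.5 kcal/mol that of the trifluoroacetyl member's; the difference between the two changes by 0.1 kcal/mol, from +4.9 kcal/mol to +5.0 kcal/mol.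

Within the class (289 counted pairs from 214 reactions), the median shift of a reaction energy is 2.0 kcal/mol in size, the median change of a difference 0.4 kcal/mol; eight in ten differences change by 0.7 kcal/mol or less; 215 pairs can be ranked at M06-2X/def2-TZVP, and at ωB97M-V/def2-TZVP the ranking is unchanged in 208, reversed in none and lost, as too close, in 7; that count includes this pair.

Looking ahead to the next pair of this class, the difference at ωB97M-V/def2-TZVP can be put equal to the one at M06-2X/def2-TZVP, a rule that is off by 0.7 kcal/mol or less eight times out of ten; the ranking is kept in 208 of 215 ranked pairs; one reaction energy alone shifts by 2.0 kcal/mol in the median, at least double the 0.4 kcal/mol of a difference; the 0.7 kcal/mol reflects how the differences scatter, not how accurate either level is.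

Held against that rule, this pair's difference changes by 0.1 kcal/mol, within the rule's 0.7 kcal/mol; the methoxycarbonyl member stays the lower member, at M06-2X/def2-TZVP and at ωB97M-V/def2-TZVP.

How often such an estimate holds was counted on some computed cases of the class; for further cases it may hold less often.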